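Two bonds have to be made in `FC(F)(F)c1cccc([N:6]=[N+:9]=[N-:1])c1.N#C[C:2](C#N)=[CH2:7]>>N#C[C:2]1(C#N)[N:6](c2cccc(C(F)(F)F)c2)[N:9]=[N:1][CH2:7]1`: N6-C2 and N1-C7. N6 is the azide nitrogen joined to the benzene ring, which carries the trifluoromethyl group. N9 is the central azide nitrogen with the formal positive charge, and N1 is the terminal nitrogen with the formal negative charge. On the alkene, C2 carries the two cyano groups and C7 is the methylene end.

In the drawn product, C2 is bonded to N6, to C7 and to both cyano carbons, and N1 is bonded to C7. The atoms C2, N6, N9, N1 and C7 make up a five-membered ring, and the drawing carries no formal charges. C2-C7 drops to a single bond, and N6-N9 drops to a single bond. N1-N9 is drawn double on both sides. The step drawn here, read from left to right, is a 1,3-dipolar cycloaddition of an azide to an alkene.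

What stays open is the course of this step along its path. For the numbers that come, energies are given in electronic energy at B3LYP-D3(BJ)/def2-SVP in the gas phase and a barrier is counted from the complex of the two partners, unless something else is named. Likewise, bond orders are Wiberg bond orders in the IAO basis and charges are IAO charges. The path runs in one stage. The pairs to watch are N6 with C2 and N1 with C7, the atoms of the two new bonds. At 1% of the stretch of the path in which the bonds change, the electronic energy at B3LYP-D3(BJ)/def2-SVP in the gas phase is 6.0 kcal/mol above the complex of the two partners, with N6-C2 at 2.65 Å (bond order 0.03), N1-C7 at 2.48 Å (0.08).

Where does the transition state lie? The transition state comes at 42% of the stretch of the path in which the bonds change. The climb to that saddle point comes out as a barrier of 18.3 kcal/mol at B3LYP-D3(BJ)/def2-SVP in the gas phase, in electronic energy, above the complex of the two partners. Beside it stands a barrier of 23.3 kcal/mol at ωB97M-V/def2-TZVP//B3LYP-D3(BJ)/def2-SVP in the gas phase, in electronic energy, above the complex of the two partners.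

How far have the two forming bonds come at the transition state? The two forming bonds have made 38% of their change in bond order at the transition state, on average: by that measure (under 40% early, over 60% late) it is early; where it lies on the way, in per cent of the stretch, is another measure.

Which of the two has come further there? N1-C7 is further along than N6-C2 at the transition state.

Do N6-C2 and N1-C7 change together or one after the other? Along the path N6-C2 lags behind N1-C7. Bond by bond, N1-C7 is half changed at 42% of the stretch of the path in which the bonds change, and N6-C2 is half changed at 69% of that stretch.

Beyond the transition state, look again at C2 with N6 and at C7 with N1. At 75% of the stretch of the path in which the bonds change, the electronic energy at B3LYP-D3(BJ)/def2-SVP in the gas phase is 10.1 kcal/mol above the complex of the two partners, with N6-C2 at 1.95 Å (bond order 0.55), N1-C7 at 1.52 Å (0.92). The path goes on beyond the point at 75% of that stretch: the energy there is still 19.1 kcal/mol above the minimum at the product end of the path. The step has a -9.0 kcal/mol reaction energy at B3LYP-D3(BJ)/def2-SVP in the gas phase, in electronic energy, between the minima at the two ends of the path.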